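How high is the barrier for turning the amide in this molecule? Here is the drawing.

`c1(ccc2[CH2:5][N:4]([CH2:1]CCc2c1)[C:6](=[O:3])[CH2:2]O)N1C[C@@H](OC1=O)CNC(C)=O`

The moving part is C6-N4, which joins the carbonyl carbon to the ring nitrogen. What happens here is a rotation around the carbon-nitrogen bond in a tertiary amide. N4 sits in a ring fused to the benzene, and it carries the methylene groups C1 and C5, with C5 benzylic and C1 part of the saturated chain. The neural network potential OrbMol v2 provided both geometries and energies. On the other side of the axis, C6 carries O3 and C2, and C2 bears a hydroxyl.

A forecaster worked from the drawing, the kind of step and a note on the starting form, with no number in hand. It noted that C2 began on the side of C5 and reasoned that the turn swapped the ring methylenes across the carbonyl, leaving the end forms close in energy because the groups differed only slightly and, it mistakenly thought, the aryl ring lay far from the amide, when in fact only C5 separates that ring from N4. It took the lost donation from the nitrogen lone pair into the carbonyl as the main cost and started from a plain dialkyl amide in the gas phase. Crowding between C2 and the ring methylene eased during the twist, which it counted as a slight reduction, while the hydroxyl leaning toward O3 and the electron-withdrawing oxygen on C2 each added a little. It also reasoned that the hydroxyl could turn toward the nitrogen lone pair or keep its contact with O3 at the saddle, preserving much of that stabilization, and that the ring kept C1 and C5 tied back and added little strain. It judged that these effects nearly cancelled, leaving the barrier at about the plain amide's level. At the saddle it pictured N4 pyramidalizing as the bond lost its double character and stretched.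

Now the numbers. Energies are gas-phase electronic energy, measured from the first minimum. The turn passes over a saddle point 18.6 kcal/mol above the start. The barrier rests on a single starting conformer. On the barrier the forecaster offered 17.0 kcal/mol, which is 1.6 kcal/mol too low. Counted from the start, the final form is 1.0 kcal/mol higher. The final form faces a return barrier of 17.6 kcal/mol.

Next comes the geometry, atom by atom. C1 and C5 trade places: C1 is on the side of O3 in the starting form, C5 in the final form. The dihedral angle O3-C6-N4-C1 moves from about 5° through 63° at the top of the barrier to about 180°. At the top of the barrier the torsion O3-C6-N4-C5 comes to -63°; it is about 175° in the starting form and about 0° in the final form. At the top of the barrier C1 and C5 straddle the carbonyl plane and lean toward O3. C6-N4 passes from 1.35 Å in the starting form to 1.43 Å at the top of the barrier and to 1.35 Å in the final form. The forecast of 1.45 Å for the axis at the saddle point ended up 0.02 Å too long. At the top of the barrier the angle sum at N4 comes to about 335°; it is 359° in the starting form and 360° in the final form.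

The other bonds at C6 get a line in these notes too. C6-C2 runs from 1.52 Å in the starting form to 1.50 Å at the top of the barrier and to 1.53 Å in the final form. C6-O3 is 1.22 Å in the starting form, 1.21 Å at the top of the barrier and 1.22 Å in the final form. Just one of the two paths over the top was followed. One last note concerns the origin of the numbers. OrbMol v2 stands in for ωB97M-V with def2-TZVPD.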